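Which bonds have to be made and broken in `[NH:3]=[CH2:1].[H]/N=[CH:4]\[CH:5](C=C)[NH2:8]>>[H]/[N:8]=[CH:5]\C=C.[H]/N=[CH:4]\[CH2:1][NH2:3]`? Reading the labels, two bonds form, C1-C4 and N3-H8, and two break, C4-C5 and H8-N8. C5-N8 rises to a double bond, and C1-N3 drops to a single bond. The hydrogen H8 passes from N8 to N3, and C4 passes from C5 to C1, in the same step.

The saddle point between the two sides has its reacting atoms in a ring of six atoms: C1, C4, C5, N8, H8 and N3. That saddle point and the minima on both sides were optimised at B3LYP-D3(BJ)/def2-SVP. Two further levels, B3LYP/def2-SVP and M06-2X/def2-TZVP, enter as single points on those structures.

A sceptic has to ask three things before trusting any barrier for this step. How high is it at the level that found the geometry? What does each of the other levels give? And how great is the distance from each of them to the geometry's own level?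

Barriers are counted from the separated molecules; unless something else is named they are given in electronic energy, in the gas phase, at B3LYP-D3(BJ)/def2-SVP. For the level that found the geometry, the calculation gives a barrier of 43.6 kcal/mol in electronic energy above the separated molecules at B3LYP-D3(BJ)/def2-SVP in the gas phase. The first single point brings a barrier of 49.7 kcal/mol in electronic energy above the separated molecules at B3LYP/def2-SVP//B3LYP-D3(BJ)/def2-SVP in the gas phase. The second single point, with another functional and another basis set, comes to a barrier of 54.3 kcal/mol in electronic energy above the separated molecules at M06-2X/def2-TZVP//B3LYP-D3(BJ)/def2-SVP in the gas phase.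

What about the two ends of the step, apart from the saddle point? The optimised minima have a reaction energy of -6.9 kcal/mol in electronic energy between the separate, relaxed molecules of the two sides at B3LYP-D3(BJ)/def2-SVP in the gas phase. The first single point yields a reaction energy of -8.3 kcal/mol in electronic energy between the separate, relaxed molecules of the two sides at B3LYP/def2-SVP//B3LYP-D3(BJ)/def2-SVP in the gas phase. From the second single point comes a reaction energy of -6.1 kcal/mol in electronic energy between the separate, relaxed molecules of the two sides at M06-2X/def2-TZVP//B3LYP-D3(BJ)/def2-SVP in the gas phase.

That leaves the last question, the distance from the geometry's own level, taken in the same order. In electronic energy in the gas phase, the change from B3LYP-D3(BJ)/def2-SVP to B3LYP/def2-SVP//B3LYP-D3(BJ)/def2-SVP raises the barrier, counted from the separated molecules, by 6.1 kcal/mol. For the second single point, in electronic energy in the gas phase, the change from B3LYP-D3(BJ)/def2-SVP to M06-2X/def2-TZVP//B3LYP-D3(BJ)/def2-SVP raises the barrier, counted from the separated molecules, by 10.7 kcal/mol.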